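The same two molecules stand at the start of both paths: the aryl azide `Fc1c(F)c(F)c([N:1]=[N+:6]=[N-:5])c(F)c1F` and the alkene `CO/[CH:9]=[CH:4]/C`. In the azide, N1 carries the ring with five fluorines, N6 is the central nitrogen and N5 is the terminal one. In the alkene, C9 carries the methoxy group, C4 carries the methyl group, and a double bond joins the two carbons. Each end of the azide chain can bond to either alkene carbon, and that gives two pairings. What differs between the paths is which carbon meets which nitrogen. In one, the methoxy-bearing carbon meets the substituted nitrogen: `Fc1c(F)c(F)c([N:1]=[N+:6]=[N-:5])c(F)c1F.CO/[CH:9]=[CH:4]/C>>CO[C@@H:9]1[N:1](c2c(F)c(F)c(F)c(F)c2F)[N:6]=[N:5][C@H:4]1C`. Here N1-C9 and N5-C4 form, and the new ring runs N1, N6, N5, C4, C9 and back to N1. In the other, the methoxy-bearing carbon meets the terminal nitrogen: `Fc1c(F)c(F)c([N:1]=[N+:6]=[N-:5])c(F)c1F.CO/[CH:9]=[CH:4]/C>>CO[C@H:9]1[N:5]=[N:6][N:1](c2c(F)c(F)c(F)c(F)c2F)[C@@H:4]1C`. Here N1-C4 and N5-C9 form, and the new ring runs N1, N6, N5, C9, C4 and back to N1. On each path the carbon-carbon double bond drops to a single bond, N1-N6 drops to a single bond, and C9 and C4 become stereocentres. The two products share their atoms and differ in the places of the methoxy group and the methyl group on the ring.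

Some questions stand open. How far have the new bonds come at each transition state? How high is each barrier? Which of the two paths has the smaller barrier, and what sets the two transition states apart?

At the transition state of either path the reacting atoms form a ring of five atoms. The measure of progress along a forming bond is its bond order, and the bond orders are of Wiberg's kind, in the IAO basis, at B3LYP-D3(BJ)/def2-SVP. On the path that joins C9 to N1, the optimised saddle point shows lengths of 2.31 Å for N1-C9 and 2.05 Å for N5-C4 at the transition state of the methoxy-bearing carbon at substituted nitrogen path. In terms of bond order, N1-C9 has covered 23% of the way to its product bond order, and N5-C4 has covered 42% of the way to its product bond order. On the path that joins C9 to N5, the optimised saddle point shows lengths of 2.16 Å for N1-C4 and 2.15 Å for N5-C9 at the transition state of the methoxy-bearing carbon at terminal nitrogen path. Here the bond orders tell the same kind of story in their own figures: N1-C4 has covered 32% of the way to its product bond order, and N5-C9 has covered 37% of the way to its product bond order.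

Now the heights of the two barriers. Unless something else is named, barriers are counted from the separated molecules and given in electronic energy, in the gas phase, at ωB97M-V/def2-TZVP//B3LYP-D3(BJ)/def2-SVP. Between the two paths, going from the methoxy-bearing carbon at terminal nitrogen path to the methoxy-bearing carbon at substituted nitrogen path lowers the barrier in electronic energy above the separated molecules at ωB97M-V/def2-TZVP//B3LYP-D3(BJ)/def2-SVP in the gas phase by 4.2 kcal/mol, from 20.3 kcal/mol to 16.1 kcal/mol. The methoxy-bearing carbon at substituted nitrogen path is favoured over the methoxy-bearing carbon at terminal nitrogen path, of the paths computed.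

What separates the two saddle points? Are the two new bonds of each path equally long? N1-C9 at the transition state of the methoxy-bearing carbon at substituted nitrogen path, 2.31 Å, is longer than N5-C4, 2.05 Å, while N1-C4 at the transition state of the methoxy-bearing carbon at terminal nitrogen path, 2.16 Å, and N5-C9, 2.15 Å, are about the same. Which new bond has come further on the path that joins C9 to N1? At the transition state of the methoxy-bearing carbon at substituted nitrogen path, N1-C9 is less advanced than N5-C4. Where do the saddle points stand on the way from the separate molecules to the rings? The transition state is early in both paths.

The products come next, each with its own ring: the reaction energy in electronic energy between the separate, relaxed molecules of the two sides at ωB97M-V/def2-TZVP//B3LYP-D3(BJ)/def2-SVP in the gas phase on the methoxy-bearing carbon at substituted nitrogen path, -34.2 kcal/mol, is lower than that on the methoxy-bearing carbon at terminal nitrogen path, -31.5 kcal/mol. Beside the gap in the barriers stands a second pair of figures from the calculation: the barrier in electronic energy above the separated molecules at B3LYP-D3(BJ)/def2-SVP in the gas phase on the methoxy-bearing carbon at substituted nitrogen path, 9.5 kcal/mol, is lower than that on the methoxy-bearing carbon at terminal nitrogen path, 13.4 kcal/mol.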